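The first thought goes to the structures as drawn: `CC(C)[N:2]=[N+:4]=[N-:3].FC(F)(F)C[C:7]#[CH:8]>>CC(C)[n:2]1[n:4][n:3][cH:8][c:7]1CC(F)(F)F`. The forecaster reasoned that this joining would set the isopropyl group on N2 and the trifluoroethyl group on C7 on adjacent ring atoms. The step drawn here, read from left to right, is a 1,3-dipolar cycloaddition of an azide to an alkyne. Partner A is `CC(C)[N:2]=[N+:4]=[N-:3]`, which bears N2, N3 and N4, and partner B is `[CH:8]#[C:7]CC(F)(F)F`, which bears C7 and C8. Partner A carries a chain of three nitrogens, with N2 bonded to the isopropyl group, N4 in the middle and N3 at the free end. Partner B has a triple bond between C7 and C8. C8 bears a hydrogen, and C7 bears a methylene group that leads on to the trifluoromethyl group. The new bonds are N2-C7 and N3-C8. The product is a ring of five atoms, and its atoms run in the sequence N2, N4, N3, C8, C7.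

The forecaster reasoned that this neighbourhood of the two groups should make N2-C7 the longer contact at the transition state. The contact from the terminal nitrogen N3 to the terminal carbon C8 was expected to be the shorter. In the forecaster's view the trifluoroethyl group should be only weakly withdrawing through its saturated spacer. The forecaster judged the alkyne essentially unactivated and the azide an ordinary alkyl azide. The forecaster concluded that the pairing of orbital energies should be unfavourable; it expected the barrier above the complex to reflect that. The forecaster assumed that both forming bonds would still be long at the transition state and that the transition state would be central.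

The calculation then follows the path from the partners to the ring. Along that path, the path has a single stage. A height for the path needs a convention: unless the sentence names something else, read every energy as free energy (harmonic, 1 M) at ωB97M-V/def2-TZVP on geometries from B3LYP-D3(BJ)/def2-SVP in the gas phase and every barrier as measured from the complex of the two partners. One figure for the climb is a barrier that comes to 13.3 kcal/mol in electronic energy above the separated molecules at B3LYP-D3(BJ)/def2-SVP in the gas phase. A second figure for the same climb is a barrier that comes to 25.8 kcal/mol in free energy (harmonic, 1 M) above the complex of the two partners at ωB97M-V/def2-TZVP//B3LYP-D3(BJ)/def2-SVP in the gas phase. The blind forecast of 28.0 kcal/mol for the barrier in free energy (harmonic, 1 M) above the complex of the two partners at ωB97M-V/def2-TZVP//B3LYP-D3(BJ)/def2-SVP in the gas phase was 2.2 kcal/mol too high. The end of the path brings a reaction energy that comes to -62.5 kcal/mol in free energy (harmonic, 1 M) between the minima at the two ends of the path at ωB97M-V/def2-TZVP//B3LYP-D3(BJ)/def2-SVP in the gas phase.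

What does the climb pay for? Next comes the cost of reshaping each molecule. On that cost, the electronic distortion energy of partner A at B3LYP-D3(BJ)/def2-SVP in the gas phase, 18.3 kcal/mol, is larger than that of partner B, 8.3 kcal/mol. The same geometry also brings an electronic interaction energy of -13.2 kcal/mol between the two distorted partners at the transition state at B3LYP-D3(BJ)/def2-SVP in the gas phase. The frontier orbitals come next. Partner A has the HOMO of partner A at -6.9 eV at B3LYP-D3(BJ)/def2-SVP and the LUMO of partner A at -0.7 eV at B3LYP-D3(BJ)/def2-SVP. Partner B has the HOMO of partner B at -7.9 eV at B3LYP-D3(BJ)/def2-SVP and the LUMO of partner B at 0.5 eV at B3LYP-D3(BJ)/def2-SVP. The gap from the HOMO of partner A to the LUMO of partner B at B3LYP-D3(BJ)/def2-SVP, 7.4 eV, and the gap from the HOMO of partner B to the LUMO of partner A at B3LYP-D3(BJ)/def2-SVP, 7.3 eV, are about the same.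

The geometry of the saddle point follows, beginning with the bond between the two substituted atoms. The optimised structure has N2-C7 at 2.20 Å at the transition state. The forecast of 2.30 Å for N2-C7 was 0.10 Å too long, which counts as a hit. For the other forming bond the structure has N3-C8 at 2.16 Å. The forecast of 2.15 Å for N3-C8 was 0.01 Å too short, which counts as a hit. The ring itself has N2-C7 at 1.36 Å at the product end of the path and N3-C8 at 1.36 Å.

Charges and bond orders need a definition too: the charges are IAO charges and the bond orders are of Wiberg's kind, in the IAO basis, at B3LYP-D3(BJ)/def2-SVP. The saddle point shows a net charge of 0.02 e on partner A at the transition state and a net charge of -0.02 e on partner B at the transition state. N2 has a charge of -0.31 e on N2 at the reactant end of the path and a charge of -0.22 e on N2 at the transition state. N3 has a charge of -0.20 e on N3 at the reactant end of the path and a charge of -0.16 e on N3 at the transition state. C7 has a charge of -0.03 e on C7 at the reactant end of the path and a charge of -0.03 e on C7 at the transition state. C8 has a charge of -0.21 e on C8 at the reactant end of the path and a charge of -0.21 e on C8 at the transition state.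

The bond orders close the account. The forming bonds show an N2-C7 bond order of 0.27 and an N3-C8 bond order of 0.31. Among the bonds present from the start, the structure has an N4-N3 bond order of 2.12 and a C7-C8 bond order of 2.54. N2-C7 has covered 21% of the way to its product bond order, and N3-C8 has covered 23% of the way to its product bond order. On average the two forming bonds stand at 22% of their change in bond order. At the transition state, N3-C8 and N2-C7 are about equally far along. The blind forecast that the transition state would be central does not hold: the transition state is early.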